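Start with what sits on the reacting atoms in `[CH:2]#[N+:5][NH-:4].CS(=O)(=O)/[CH:8]=[CH:3]/C>>CS(=O)(=O)[C@@H:8]1[NH:4][N:5]=[CH:2][C@H:3]1C`. The step drawn here, read from left to right, is a 1,3-dipolar cycloaddition of a nitrile imine to an alkene. The nitrile imine `[CH:2]#[N+:5][NH-:4]` carries nothing beyond hydrogen: C2 bears one hydrogen, N4 bears one hydrogen, and N5, between them, bears none. As drawn, N5 has a formal positive charge and N4 a formal negative charge, and a triple bond ties C2 to N5. The alkene `CS(=O)(=O)/[CH:8]=[CH:3]/C` is drawn trans. C8 holds the methylsulfonyl group and one hydrogen, attached through sulfur. C3 holds a methyl group and one hydrogen. The two ends of the alkene therefore carry different groups, and the two ends of the nitrile imine are different atoms, a carbon at C2 and a nitrogen at N4. Two new bonds tie the molecules to each other: C2-C3 forms at the carbon with the methyl group, and N4-C8 forms at the carbon with the sulfonyl group. C2-N5 drops to a double bond, and C3-C8 drops to a single bond. No atom leaves, so every atom of both molecules ends up in the product. The product `C[C@@H:3]1[CH:2]=[N:5][NH:4][C@H:8]1S(C)(=O)=O` is a neutral five-membered ring in which C8 carries the sulfonyl group and a hydrogen, C3 the methyl group and a hydrogen, N4 its hydrogen, and C2 its hydrogen and a double bond to N5. C3 and C8 are stereocentres as drawn. Gas phase, electronic energies, barriers from the complex of the two partners; the geometries come from B3LYP-D3(BJ)/def2-SVP. A complex of the two molecules lies 12.7 kcal/mol below them at B3LYP-D3(BJ)/def2-SVP, and the saddle point 2.2 kcal/mol below them: counted from the separated molecules the barrier would be negative, so the barriers here count from the complex. One caution: in a basis of this size each partner borrows the other's basis functions once the two are close, which lowers the complex and the transition state by a few kcal/mol against the separated molecules (basis-set superposition). Between B3LYP-D3(BJ)/def2-SVP and B3LYP-D3(BJ)/def2-TZVP this step's barrier moves by +1.1 kcal/mol: from 10.5 kcal/mol to 11.6 kcal/mol. Over 285 steps of the class, computed alike, that change has a median of +0.7 kcal/mol; its middle eight tenths run from +0.1 kcal/mol to +1.5 kcal/mol: this step lies inside that span. A next step of this class computed alike: its barrier at B3LYP-D3(BJ)/def2-SVP plus the class's median, give or take 0.8 kcal/mol, is what to expect at B3LYP-D3(BJ)/def2-TZVP: it held in eight of ten or more of these steps. For this step the sum is 11.2 kcal/mol and the barrier at B3LYP-D3(BJ)/def2-TZVP 11.6 kcal/mol: 0.4 kcal/mol apart, within the allowance; taken as it is, the barrier at B3LYP-D3(BJ)/def2-SVP misses that at B3LYP-D3(BJ)/def2-TZVP by 1.1 kcal/mol; this step is one of the 285 steps counted.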